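In `CS[CH:9]=[C:5]=O.FC(F)(F)c1cccc([CH:3]=[O:7])c1>>CS[C@H:9]1[C:5](=O)[O:7][C@@H:3]1c1cccc(C(F)(F)F)c1`, a methylthio group sits on C9 of the ketene: its sulfur is bonded directly to C9 and carries a methyl group on its other side, and C9 also bears one hydrogen. The neighbouring ketene carbon, C5, carries no substituent; it is double-bonded to C9 on one side and to its own oxygen on the other. In the aldehyde, C3 bears one hydrogen and an aromatic ring and is double-bonded to O7. That ring is a benzene ring with a trifluoromethyl group in the meta position relative to the ring carbon attached to C3. The step drawn here, read from left to right, is a [2+2] cycloaddition of a ketene with a carbonyl compound to a beta-lactone. The two molecules combine one to one, with no atom lost, and neither the reactants nor the product carry a formal charge. Two bonds form between the molecules: C9-C3 joins the sulfur-bearing ketene carbon to the aldehyde carbon, and C5-O7 joins the other ketene carbon to the aldehyde oxygen. The C9-C5 bond drops to a single bond, and the C3-O7 bond drops to a single bond as well. No bond breaks outright in the structures as drawn. The methylthio group and the aromatic ring with its trifluoromethyl group are untouched. The product holds a new four-membered ring of C9, C5, O7 and C3: C9 bears the methylthio group and a hydrogen, C3 bears the aromatic ring and a hydrogen, and C5 bears a carbonyl oxygen. C9 and C3 are drawn as stereocentres. On geometries from B3LYP-D3(BJ)/def2-SVP throughout: electronic energies in the gas phase, with barriers from the separated molecules. At B3LYP-D3(BJ)/def2-SVP this step's barrier is 12.4 kcal/mol, at ωB97M-V/def2-TZVP 20.5 kcal/mol: a move by +8.1 kcal/mol. For that change the class's median is +4.8 kcal/mol over 357 steps computed alike; eight of ten lie between +3.5 kcal/mol and +6.6 kcal/mol; this step lies over the upper end of that span. For a next step of this class computed alike: add the class's median to the barrier at B3LYP-D3(BJ)/def2-SVP and allow for 1.8 kcal/mol: so near the sum came to the barrier at ωB97M-V/def2-TZVP in eight of ten or more of these steps. For this step the sum is 17.2 kcal/mol and the barrier at ωB97M-V/def2-TZVP 20.5 kcal/mol: 3.3 kcal/mol apart, outside the allowance.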